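When these two molecules join, which carbon of the triple bond goes to which end of the other molecule, and how high is the barrier each way?

Good question, and the answer starts with the drawings. In `C[N+:8](=[CH2:5])[N-:2]C(=O)C(F)(F)F` the carbon end, C5, is a bare methylene joined to N8. N8 carries a methyl group and the formal plus charge. Beside it stands N2, with the formal minus charge, and N2 bears the trifluoroacetyl group. In `Fc1cccc([C:6]#[CH:3])c1` the triple bond joins C3 and C6. C3 is the terminal carbon and has its hydrogen, while C6 bears the fluorinated aryl ring.

Two ends can meet two ends in two ways. One way is drawn as `C[N+:8](=[CH2:5])[N-:2]C(=O)C(F)(F)F.Fc1cccc([C:6]#[CH:3])c1>>C[N:8]1[CH2:5][C:6](c2cccc(F)c2)=[CH:3][N:2]1C(=O)C(F)(F)F`. There C5-C6 forms and N2-C3 forms, and this is the substituted carbon at carbon path. The other way is drawn as `C[N+:8](=[CH2:5])[N-:2]C(=O)C(F)(F)F.Fc1cccc([C:6]#[CH:3])c1>>C[N:8]1[CH2:5][CH:3]=[C:6](c2cccc(F)c2)[N:2]1C(=O)C(F)(F)F`. There C5-C3 forms and N2-C6 forms, and this is the substituted carbon at nitrogen path. On both paths C5-N8 drops to a single bond and C3-C6 drops to a double bond. Each product, `CN1CC(c2cccc(F)c2)=CN1C(=O)C(F)(F)F` and `CN1CC=C(c2cccc(F)c2)N1C(=O)C(F)(F)F`, holds a five-membered ring.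

What could one say from the structures alone? The forecaster reasoned that the trifluoroacetyl group would pull electron density from N2 and leave the whole dipole electron-poor. The forecaster thought that the empty orbital of the dipole would then meet the filled orbital of the alkyne. It expected that empty orbital to have its largest coefficient at C5. It reasoned that the aryl ring would share density with C6 and leave the larger coefficient of the filled orbital at C3. Matching the two large coefficients should pair C5 with C3. The forecaster judged that the aryl ring beside the acyl group on N2 would narrow the difference and would not invert it. The forecaster expected that the substituted carbon at nitrogen path would have the lower barrier, and it guessed how wide the gap would be.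

Unless the sentence names something else, read every energy as electronic energy at ωB97M-V/def2-TZVP on geometries from B3LYP-D3(BJ)/def2-SVP in the gas phase and every barrier as measured from the separated molecules.

On the ordering of the two barriers, the blind forecast that the substituted carbon at nitrogen path would have the lower barrier does not hold: the barrier in electronic energy above the separated molecules at ωB97M-V/def2-TZVP//B3LYP-D3(BJ)/def2-SVP in the gas phase on the substituted carbon at carbon path, 11.1 kcal/mol, is lower than that on the substituted carbon at nitrogen path, 12.3 kcal/mol. The blind forecast of 2.0 kcal/mol for the gap by which the substituted carbon at nitrogen path would lie below the other, both barriers taken in electronic energy above the separated molecules at ωB97M-V/def2-TZVP//B3LYP-D3(BJ)/def2-SVP in the gas phase, came out 3.2 kcal/mol too large.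

Now put the two paths side by side. The barrier in electronic energy above the separated molecules at ωB97M-V/def2-TZVP//B3LYP-D3(BJ)/def2-SVP in the gas phase of the substituted carbon at nitrogen path lies 1.2 kcal/mol above that of the substituted carbon at carbon path, and the substituted carbon at carbon path is favoured over the substituted carbon at nitrogen path, of the paths computed. That verdict belongs to ωB97M-V/def2-TZVP, and a minority of the levels tried name the same path.

How far have the new bonds come when each path reaches its saddle point? The bond orders are of Wiberg's kind, in the IAO basis, at B3LYP-D3(BJ)/def2-SVP. The transition state is early in both paths.

Start with the path that joins the aryl-bearing carbon to carbon. C5-C6 has covered 34% of the way to its product bond order at the transition state of the substituted carbon at carbon path, and N2-C3 has covered 24% of the way to its product bond order. On average the two forming bonds stand at 29% of their change in bond order, and the same structure has a synchronicity of 0.84 at the transition state of the substituted carbon at carbon path.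

Now take the path that joins the aryl-bearing carbon to nitrogen. C5-C3 has covered 37% of the way to its product bond order at the transition state of the substituted carbon at nitrogen path, and N2-C6 has covered 12% of the way to its product bond order. At the transition state of the substituted carbon at nitrogen path, C5-C3 is further along than N2-C6. On average the two forming bonds stand at 24% of their change in bond order at the transition state of the substituted carbon at nitrogen path, and that structure has a synchronicity of 0.49 at the transition state of the substituted carbon at nitrogen path.

Set the two saddle points beside each other, and ask about the overall progress of the bonds. The mean share of their change in bond order that the two forming bonds have made at the transition state of the substituted carbon at carbon path, 29%, and that at the transition state of the substituted carbon at nitrogen path, 24%, are about the same.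

How evenly do the two forming bonds advance on each path? The synchronicity at the transition state of the substituted carbon at carbon path, 0.84, is larger than that at the transition state of the substituted carbon at nitrogen path, 0.49.

Beyond the transition states lie the two products, and the reaction energy in electronic energy between the separate, relaxed molecules of the two sides at ωB97M-V/def2-TZVP//B3LYP-D3(BJ)/def2-SVP in the gas phase on the substituted carbon at carbon path, -58.8 kcal/mol, and that on the substituted carbon at nitrogen path, -58.5 kcal/mol, are about the same.

Last, take the level used for the geometries: the barrier in electronic energy above the separated molecules at B3LYP-D3(BJ)/def2-SVP in the gas phase on the substituted carbon at nitrogen path, 4.7 kcal/mol, is lower than that on the substituted carbon at carbon path, 7.1 kcal/mol.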